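The cyclopropyl member: `C/[N:9]=[N+:3](\C)[N-:6]C(=O)C(F)(F)F.C1CC1[CH:7]=[CH2:2]>>C[N:9]1[N:3](C)[N:6](C(=O)C(F)(F)F)[CH2:2][C@H:7]1C1CC1`. The acetoxy member: `C/[N:9]=[N+:3](\C)[N-:6]C(=O)C(F)(F)F.CC(=O)O[CH:7]=[CH2:2]>>CC(=O)O[C@@H:7]1[N:9](C)[N:3](C)[N:6](C(=O)C(F)(F)F)[CH2:2]1`. Taken from left to right as drawn, each of the two reactions is a 1,3-dipolar cycloaddition of an azimine to an alkene.

Both reactions start from the same azimine. Its chain of three nitrogen atoms runs N9, N3, N6: N9 carries a methyl group and is double-bonded to N3, N3 carries a methyl group and a formal positive charge, and N6 carries a formal negative charge and a trifluoroacetyl group. The other molecule on the left-hand side of each reaction is a monosubstituted alkene, with the double bond C7-C2 and with C2 as its methylene end. The right-hand side of each reaction is one molecule holding a five-membered ring of three nitrogen atoms and two carbon atoms. That ring has two bonds that the left-hand side lacks: N9-C7 forms, and N6-C2 forms. N9-N3 drops to a single bond, and C7-C2 drops to a single bond. The formal charges on N3 and N6 are gone from the right-hand side, and C7 is a stereocentre there. The one group that is changed is the substituent on C7. In the cyclopropyl member it is a cyclopropyl group, joined to C7 through a ring carbon; in the acetoxy member it is an acetoxy group, joined to C7 through its single-bonded oxygen. On the left-hand side the group sits directly on an atom whose bonds change. On the right-hand side it stands on that same atom, now a ring carbon bonded to N9 and C2.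

At neither level is a structure relaxed again: reactants and products stand as optimised at B3LYP-D3(BJ)/def2-SVP; which member has the lower, that is the more negative, reaction energy is said only for differences above 1.0 kcal/mol; a reaction energy is, for both members, the difference between the separate, relaxed molecules of the two sides, left-hand side subtracted from right-hand side; the four reaction energies are electronic energies, computed for the gas phase. The reaction energies at B3LYP/def2-SVP are -33.3 kcal/mol (the cyclopropyl member) and -39.5 kcal/mol (the acetoxy member); the acetoxy member's reaction energy is the lower of the two, by 6.2 kcal/mol. At B3LYP-D3(BJ)/def2-SVP, -42.8 kcal/mol is computed as the reaction energy of the cyclopropyl member, -48.1 kcal/mol as that of the acetoxy member; the acetoxy member's reaction energy is the lower of the two, by 5.3 kcal/mol. Subtracting the cyclopropyl member's reaction energy from the acetoxy member's gives the energy of a formal exchange: the acetoxy member's reaction forwards, the cyclopropyl member's backwards. The step from B3LYP/def2-SVP to B3LYP-D3(BJ)/def2-SVP changes the reaction energy of the cyclopropyl member by -9.5 kcal/mol and that of the acetoxy member by -8.6 kcal/mol; the difference was -6.2 kcal/mol and becomes -5.3 kcal/mol: a change of 0.9 kcal/mol. Within the class (300 counted pairs from 222 reactions), a pair's difference changes by a median of 0.5 kcal/mol, against 9.4 kcal/mol for a reaction energy alone, both as sizes; in eight pairs out of ten the change is 1.1 kcal/mol or less; for the 228 pairs that can be ranked at B3LYP/def2-SVP, the ranking at B3LYP-D3(BJ)/def2-SVP is the same in 213, reversed in none and too close to call in 15; this pair is one of the pairs counted for the class. If a further pair from the class is to be judged, take the difference as it stands at B3LYP/def2-SVP and use that value at B3LYP-D3(BJ)/def2-SVP: eight pairs out of ten stay within 1.1 kcal/mol; the ranking is kept in 213 of 228 ranked pairs; one reaction energy alone shifts by 9.4 kcal/mol in the median, at least double the 0.5 kcal/mol of a difference; whether either level is right in itself, these counts do not say. In this pair the difference changes by 0.9 kcal/mol, within the rule's 1.1 kcal/mol; the ranking is the same both times: the acetoxy member lies lower at B3LYP/def2-SVP and at B3LYP-D3(BJ)/def2-SVP.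

How often such an estimate holds was counted on some computed cases of the class; for further cases it may hold less often.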